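The reaction is `O[O-:1].C[CH:8](C)[Cl:4]>>C[CH:8](C)[O:1]O.[Cl-:4]`. In the anion `O[O-:1]` the formal negative charge sits on O1, and O1 carries one further neighbour, the oxygen of the hydroxyl group. In the chloride `C[CH:8](C)[Cl:4]` the carbon C8 bears two methyl groups, one hydrogen and the chlorine Cl4. The products are the hydroperoxide `C[CH:8](C)[O:1]O` and the free anion `[Cl-:4]`, so the negative charge ends on Cl4. Comparing the two sides of the equation, two bonds are involved. O1-C8 forms. C8-Cl4 breaks. The oxygen-oxygen bond and the two methyl groups are drawn alike on both sides, and C8 has four neighbours at either end of the path.

Several things remain open once the structures have been read. How high is the barrier? Where does the energy stand, and how long are the two bonds, near the reactant end and near the product end of the path? Which of the two bonds changes first?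

Two conventions are needed for the answers. On energies, energies are given in electronic energy at B3LYP-D3(BJ)/ma-def2-SVP (with p functions on hydrogen) in a conductor-like polarizable continuum model of acetonitrile, unless something else is named, and a barrier is counted from the complex of the two partners; the geometries were optimised in that medium too. On the electronic description, charges are IAO charges and bond orders are Wiberg bond orders in the IAO basis.

The path is followed from the reactant end, where the things to look at are the distance between the charged oxygen and the carbon that carries the chlorine, and the state of the bond to the leaving group. In the calculation, 4% into the stretch of the path in which the bonds change, the electronic energy at B3LYP-D3(BJ)/ma-def2-SVP (with p functions on hydrogen) in a conductor-like polarizable continuum model of acetonitrile stands at 4.7 kcal/mol above the complex of the two partners; O1-C8 is 2.75 Å long (bond order 0.04), C8-Cl4 is 1.97 Å long (0.81).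

The next thing to ask about is the top of the profile. The saddle point of the optimised path corresponds to an 8.9 kcal/mol barrier in electronic energy above the complex of the two partners at B3LYP-D3(BJ)/ma-def2-SVP (with p functions on hydrogen) in a conductor-like polarizable continuum model of acetonitrile. A single-point energy on the same geometries yields a 12.3 kcal/mol barrier in electronic energy above the complex of the two partners at ωB97M-V/def2-TZVP//B3LYP-D3(BJ)/ma-def2-SVP (with p functions on hydrogen) in a conductor-like polarizable continuum model of acetonitrile.

Beyond the saddle point the same two distances and their bond orders are the quantities to watch, now with attention to what still links the chlorine to the carbon and what the oxygen has built up there. On the product side, 75% into the stretch of the path in which the bonds change, the electronic energy at B3LYP-D3(BJ)/ma-def2-SVP (with p functions on hydrogen) in a conductor-like polarizable continuum model of acetonitrile stands at 8.1 kcal/mol below the complex of the two partners; O1-C8 is 1.88 Å long (bond order 0.64), C8-Cl4 is 2.75 Å long (0.07).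

There remains the question of sequence, which concerns the whole stretch between these two points and is judged from the bond orders of both bonds at every point of it. By that count, along the path C8-Cl4 changes before O1-C8.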